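Which groups sit at the reacting atoms? Look at the drawing with me and read them off: `Cl[C:5]1=[CH:2][CH:1]=[CH:3][CH2:8][CH2:9]1.CN1C(=O)[CH:13]=[CH:7]C1=O>>Cl[c:5]1[cH:2][cH:1][cH:3][cH:8][cH:9]1.CN1C(=O)[CH2:13][CH2:7]C1=O`. As drawn, from left to right, this step is a transfer of two hydrogens from a dihydroarene to an alkene, drawn as one step. Start on the left, with `Cl[C:5]1=[CH:2][CH:1]=[CH:3][CH2:8][CH2:9]1`. What is it? It is a chlorocyclohexadiene, a six-membered carbon ring with its double bonds at C5-C2 and C1-C3. C8 and C9 are its two methylene carbons, and they stand side by side. The chlorine sits on C5, the ring atom beside C9, and C3, the ring atom beside C8, carries a double bond. Now take the partner, `CN1C(=O)[CH:13]=[CH:7]C1=O`. You are looking at a five-membered imide ring with a methyl group on nitrogen. Its reacting atoms, C13 and C7, are joined by a double bond, and each of them carries a carbonyl group. What stands on the right? You find `Cl[c:5]1[cH:2][cH:1][cH:3][cH:8][cH:9]1`, which is chlorobenzene, and `CN1C(=O)[CH2:13][CH2:7]C1=O`, a succinimide. Which bonds are gone? H8-C8 and C9-H9 break, and each methylene carbon gives up one hydrogen: C8 now holds a single hydrogen, and so does C9. Which bonds are new? H8-C13 and H9-C7 form, and each of those two carbons now holds two hydrogens. C13-C7 drops to a single bond. And the six-membered ring? C8-C9 gains double-bond character, and all six ring bonds of the product are drawn alike. In this class two molecules become two others; each reaction energy is the difference between the separate, relaxed molecules of the two sides: what the product side has, less what the reactant side has; a single level serves throughout, B3LYP-D3(BJ)/def2-SVP in the gas phase, for geometries and harmonic frequencies too. The electronic reaction energy of this step, -40.8 kcal/mol, becomes -39.9 kcal/mol with zero-point energy: the correction amounts to +0.9 kcal/mol. Zero-point energy is what vibrations hold even at absolute zero: the correction is the product side's zero-point energy less the reactant side's. Whatever the class, over 2,071 computed steps in which two molecules become two others, the largest with 23 non-hydrogen atoms, the middle one of the corrections is +1.2 kcal/mol; four in five stay between -0.2 kcal/mol and +1.8 kcal/mol; a step of an unknown class can go by this: add 1.2 kcal/mol to its electronic reaction energy, give or take 1.4 kcal/mol. A step run backwards has the opposite correction, though, so that estimate holds only for steps like those counted. Among 42 counted steps of this class the median correction is +1.2 kcal/mol; +0.8 kcal/mol to +1.4 kcal/mol holds four in five; the step told here stands inside that range. The class's rule gives a further step's reaction energy with zero-point energy as its electronic reaction energy plus 1.2 kcal/mol, give or take 0.4 kcal/mol, as far as that range reaches from the median; such a margin covers the correction alone and says nothing of how accurate either reaction energy is. Worked on this step, the rule by the count of molecules gives -39.6 kcal/mol; computed: -39.9 kcal/mol; 0.3 kcal/mol apart, inside the count's margin of 1.4 kcal/mol. Worked with the class's median, -40.8 kcal/mol plus 1.2 kcal/mol comes to -39.6 kcal/mol, 0.3 kcal/mol from the computed -39.9 kcal/mol, inside the class's margin of 0.4 kcal/mol; of the two rules neither lands nearer.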